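What does this step do to its atoms, and what can I carry from its barrier to a further step of the same class?

Let us read the groups on and next to the reacting atoms off the drawing: `CO/[C:4](=[N:9]\C)[N-:1][N+:8]#[C:3]c1cccc([N+](=O)[O-])c1>>CO[c:4]1[n:9](C)[c:3](-c2cccc([N+](=O)[O-])c2)[n:8][n:1]1`. As drawn, from left to right, this step is a ring closure of an N-imidoyl nitrile imine to a 4H-1,2,4-triazole. The reactant, `C/[N:9]=[C:4](/[N-:1][N+:8]#[C:3]c1cccc([N+](=O)[O-])c1)OC`, is an open chain of five reacting atoms, running C3, N8, N1, C4, N9. C3 stands at one end of this chain and bears a phenyl ring with a nitro group meta to C3. N9 stands at the other end and bears a methyl group. C4 bears a methoxy group and is drawn with a double bond to N9 and a single bond to N1. N1 carries a formal negative charge. N8, its neighbour, carries a formal positive charge and is joined to C3 by a triple bond.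

Now the changes, bond by bond. The new bond is C3-N9, between the two ends of the chain, and it closes a five-membered ring. N1-C4 rises to a double bond. C4-N9 drops to a single bond. C3-N8 is drawn as a triple bond in the reactant and as a double bond in the product, `CO[c:4]1[n:1][n:8][c:3](-c2cccc([N+](=O)[O-])c2)[n:9]1C`. In that ring N9 now bears three single bonds, to C3, to C4 and to its methyl group, and the formal charges on N1 and N8 are gone.

In the steps of this class one molecule passes through the saddle point; either barrier is a height above the reactant at its lowest located minimum; energies, harmonic frequencies and geometries are from B3LYP-D3(BJ)/def2-SVP, the gas ideal, 1 atm, 298.15 K. To reach a free energy of activation the electronic barrier is corrected for zero-point energy, for thermal enthalpy and, through minus the temperature times its change, for entropy. This step's barrier: 5.4 kcal/mol in electronic energy, 5.8 kcal/mol in free energy; the correction is +0.4 kcal/mol. +1.3 kcal/mol is the entropy term by itself: translation and nearly all rotation of the single molecule carry through to the saddle point unchanged. The class is counted over 65 steps: their median correction is +0.6 kcal/mol, and four in five of them fall between 0.0 kcal/mol and +1.2 kcal/mol; the step told here lies inside that range. On a further step of the class add 0.6 kcal/mol to the electronic barrier and keep a margin of 0.6 kcal/mol: that held in at least four of five counted steps. For this step the sum is 6.0 kcal/mol, the computed barrier 5.8 kcal/mol: a gap of 0.2 kcal/mol, inside the margin.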